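What happens to the atoms in `CCC[C:4]#[C:2][CH2:3][O:9][CH:6]=[CH2:8]>>CCC[C:4]([CH2:8][CH:6]=[O:9])=[C:2]=[CH2:3]`, and what margin do I keep on its barrier?

The ring of six reacting atoms at the saddle point is the place to begin: it runs from C4 through C2, C3, O9, C6 and C8 and closes back on C4. As drawn, from left to right, this step is a propargyl Claisen-type [3,3]-sigmatropic rearrangement to an allene.

Now take the reactant piece by piece. It is an ether, and its oxygen, O9, carries two different carbon arms. One arm starts at the methylene carbon C3, which is joined to the alkyne carbon C2. C2 is triply bonded to C4, and C4 carries a propyl chain. The other arm is a vinyl group: C6 stands on O9, bears one hydrogen, and is double-bonded to the methylene end C8. Read along the bonds, the six reacting atoms form an open chain in the reactant, with C8 at one end and C4 at the other, and these two end atoms share no bond as drawn. The propyl chain on C4 is the one group other than hydrogen on these six atoms, and C2 bears no hydrogen at all.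

One bond forms and one breaks. C8-C4 forms, joining the two ends of the chain. O9-C3 breaks, and the ether link is lost. The remaining four bonds of the chain change order: C6-O9 rises to a double bond, C8-C6 drops to a single bond, C3-C2 rises to a double bond, and C2-C4 drops from a triple to a double bond. No hydrogen moves, and reactant and product are isomers.

The product, `[CH2:3]=[C:2]=[C:4]([CH2:8][CH:6]=[O:9])CCC`, has two new features. C4, C2 and C3 make up an allene, with C2 in the middle and C3 as its methylene end, and C4 now bears the propyl chain and C8. C8 leads on to C6, now an aldehyde carbon with O9 as its carbonyl oxygen.

Counted from the reactant at its lowest located minimum; in this class one molecule passes through the saddle point; all at B3LYP-D3(BJ)/def2-SVP, geometries and harmonic frequencies too, as an ideal gas at 298.15 K and 1 atm. From electronic to Gibbs free energy a barrier adds three changes: zero-point energy, thermal enthalpy, and entropy times minus the temperature. A correction of -0.2 kcal/mol leads from 28.8 kcal/mol in electronic energy to 28.6 kcal/mol in free energy. 177 reactions of the class are counted: their median correction is -0.6 kcal/mol, and four of five run from -1.4 kcal/mol to +0.5 kcal/mol; here it lies inside that range. A margin of 1.1 kcal/mol around the electronic barrier less 0.6 kcal/mol took in at least four in five of these reactions: keep it for a further reaction. What the median correction gives here, 28.2 kcal/mol, misses the computed 28.6 kcal/mol by 0.4 kcal/mol: inside the margin.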